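Take the ring at the reactant end of the path, `CC[n:4]1[n:2][c:1](C(C)(C)C)[o:8][c:6]1=O`, and read it as you read any drawing on a reagent bottle. Five atoms make up the ring: N4, N2, C1, O8 and C6. N4 carries the ethyl group and C1 carries the tert-butyl group. C6 is the carbonyl carbon, with its second oxygen outside the ring, and O8 links it to C1. N2 sits between N4 and C1.

What a synthetic chemist wants from a drawing like this is plain: which bonds go, in what order, and what it costs. The step as drawn is `CC[n:4]1[n:2][c:1](C(C)(C)C)[o:8][c:6]1=O>>CC[N-:4][N+:2]#[C:1]C(C)(C)C.O=[C:6]=[O:8]`. As drawn, from left to right, this step is a loss of carbon dioxide from a 1,3,4-oxadiazol-2(3H)-one to a nitrile imine.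

Compare the two sides atom by atom. Every heavy atom on the left turns up on the right, and one molecule becomes two. Two ring bonds break, C1-O8 and N4-C6. C6, O8 and the carbonyl oxygen make up `O=[C:6]=[O:8]` on the right, and C6-O8 rises to a double bond. The rest of the ring stays in one chain, `CC[N-:4][N+:2]#[C:1]C(C)(C)C`, with the ethyl group still on N4 and the tert-butyl group still on C1. That chain is drawn with a minus sign on N4, a plus sign on N2, and a triple bond between N2 and C1.

The two breaking bonds join different atoms: C1-O8 ties the ring oxygen to the carbon with the tert-butyl group, and N4-C6 ties the nitrogen with the ethyl group to the carbonyl carbon. Following them along the path takes a common footing. The level is B3LYP-D3(BJ)/def2-SVP in the gas phase and the energies are given in electronic energy, unless something else is named; a barrier is counted from the minimum at the reactant end of the path. Charges are IAO charges and bond orders are Wiberg bond orders in the IAO basis.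

Look at C1-O8, with N4-C6 alongside it: once 25% of the stretch of the path in which the bonds change lies behind, the electronic energy at B3LYP-D3(BJ)/def2-SVP in the gas phase has come to 41.5 kcal/mol above the minimum at the reactant end of the path; C1-O8 measures 1.98 Å (bond order 0.54), N4-C6 measures 1.46 Å (0.94).

Do the two breaking bonds go together or one after the other? Along the path N4-C6 lags behind C1-O8. C1-O8 reaches half of its change at 25% of the stretch of the path in which the bonds change, and N4-C6 reaches half of its change at 59% of that stretch.

How high is the top of the climb? The calculation gives a barrier in electronic energy above the minimum at the reactant end of the path at B3LYP-D3(BJ)/def2-SVP in the gas phase that comes to 53.2 kcal/mol, and right beside it stands a barrier in electronic energy above the minimum at the reactant end of the path at ωB97M-V/def2-TZVP//B3LYP-D3(BJ)/def2-SVP in the gas phase that comes to 58.0 kcal/mol. The path has a single stage.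

Where does the transition state lie? The transition state comes at 56% of the stretch of the path in which the bonds change. How far have the two breaking bonds come there? The two breaking bonds have made 70% of their change in bond order at the transition state, on average: by that measure (under 40% early, over 60% late) it is late; where it lies on the way, in per cent of the stretch, is another measure. Back to C1-O8 and N4-C6 at that spot: once 56% of the stretch of the path in which the bonds change lies behind, the electronic energy at B3LYP-D3(BJ)/def2-SVP in the gas phase has come to 53.2 kcal/mol above the minimum at the reactant end of the path; C1-O8 measures 2.56 Å (bond order 0.08), N4-C6 measures 1.67 Å (0.62).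

At 56% of that stretch the path is not yet at its end: the energy there lies 10.3 kcal/mol above the minimum at the product end of the path. The step carries a reaction energy of 42.9 kcal/mol in electronic energy between the minima at the two ends of the path at B3LYP-D3(BJ)/def2-SVP in the gas phase.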